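`C/[N:7]=[N+:2](\C)[N-:4]C(=O)C(F)(F)F.Br[C:5]#[CH:8]>>C[N:7]1[N:2](C)[N:4](C(=O)C(F)(F)F)[C:5](Br)=[CH:8]1`

`COC(=O)[N-:4]/[N+:2](C)=[N:7]/C.Br[C:5]#[CH:8]>>COC(=O)[N:4]1[N:2](C)[N:7](C)[CH:8]=[C:5]1Br`

The two reactions drawn here belong to one class: read from left to right, each is a 1,3-dipolar cycloaddition of an azimine to an alkyne.

Both members share the alkyne partner, bromoethyne, with bromine on C5 and hydrogen on C8. They also share a chain of three nitrogen atoms in the azimine: N7, bearing a methyl group, is drawn double-bonded to N2, which bears another methyl group and the formal positive charge, and N2 is singly bonded to N4, which bears the formal negative charge. In both reactions two bonds form, N7-C8 and N4-C5, and no bond breaks. N7-N2 drops to a single bond, and C8-C5 drops to a double bond. The one group that is changed sits on N4, an atom at which a new bond forms: the trifluoroacetyl member carries a trifluoroacetyl group there, the methoxycarbonyl member a methoxycarbonyl group. Each group is attached to N4 through its carbonyl carbon; beyond that carbon stand a trifluoromethyl group in the trifluoroacetyl member and a methoxy group in the methoxycarbonyl member. The products are neutral five-membered rings of N7, N2, N4, C5 and C8, with a double bond between C5 and C8, bromine on C5, methyl groups on N7 and N2, and the varied group on N4.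

The level and the medium stay the same throughout: B3LYP-D3(BJ)/def2-SVP, in the gas phase; a gap is called only where it is larger than 1.0 kcal/mol; a barrier means, for both members, the height above the separated molecules; no structure is optimised anew for the other kind of energy: geometries and harmonic frequencies are those of B3LYP-D3(BJ)/def2-SVP; 298.15 K and 1 atm, ideal gas, are the conditions of the free energies; the free energy, unlike the electronic energy, counts that two separate molecules give up free motion to reach one saddle point. In electronic energy the barrier is 7.8 kcal/mol for the trifluoroacetyl member and 6.4 kcal/mol for the methoxycarbonyl member; between the two lies a gap of 1.4 kcal/mol, the methoxycarbonyl member being the lower. The barriers in free energy are 20.5 kcal/mol for the trifluoroacetyl member and 19.0 kcal/mol for the methoxycarbonyl member: the two lie 1.5 kcal/mol apart, and the methoxycarbonyl member has the lower barrier. The barriers move by +12.7 kcal/mol for the trifluoroacetyl member and by +12.6 kcal/mol for the methoxycarbonyl member between electronic energy and free energy; the methoxycarbonyl member's barrier less the trifluoroacetyl member's makes a gap of -1.4 kcal/mol before the change and of -1.5 kcal/mol after, a move of 0.1 kcal/mol. Among 532 counted pairs that 359 reactions of the class form, barriers move by 13.1 kcal/mol in the median, gaps by 0.5 kcal/mol, each taken without its sign; in eight of ten pairs the gap moves by 1.0 kcal/mol at most; the order that is called in electronic energy, in 355 pairs, stands in free energy in 315, is turned round in 1 and is too close to call in 39; this pair is among those counted. Where a further pair of the class comes in, carry the gap over from electronic energy to free energy unchanged and allow 1.0 kcal/mol, which covers eight cases of ten; a single barrier is another matter: its median move, 13.1 kcal/mol, is at least twice the gap's, 0.5 kcal/mol; these numbers leave aside how near the harmonic treatment comes to the truth. This pair's own move of the gap, 0.1 kcal/mol, lies within the 1.0 kcal/mol of eight in ten; and the order stands: the lower barrier is the methoxycarbonyl member's in electronic energy and in free energy.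

How often such an estimate holds was counted on some computed cases of the class; for further cases it may hold less often.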